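Bonds to track in `CC(C)O[CH2:2][C:4](=O)[N:9]=[N+:8]=[N-:5]>>CC(C)O[CH2:2][N:9]=[C:4]=O.[N:8]#[N:5]`: C2-N9 forms, C2-C4 breaks, N9-N8 breaks, C4-N9 rises to a double bond, N8-N5 rises to a triple bond. So the methylene carbon C2 moves from C4 onto N9, and N8 and N5 leave as a molecule of their own.

The step drawn here, read from left to right, is a Curtius rearrangement.

Three things stay open for me. How high is the saddle point? Which of its several quotable numbers do I mean when I say "the barrier"? And from which minimum does the count start?

Unless something else is named, an energy here is an electronic energy at ωB97M-V/def2-TZVP on geometries from B3LYP-D3(BJ)/def2-SVP in the gas phase, and a barrier is counted from the reactant at its lowest located minimum. On that footing the step has a barrier of 29.1 kcal/mol in electronic energy above the reactant at its lowest located minimum at ωB97M-V/def2-TZVP//B3LYP-D3(BJ)/def2-SVP in the gas phase. I keep that as my base number.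

Now the vibrational terms, one kind of energy at a time. The first rung is a barrier of 26.4 kcal/mol in electronic energy with zero-point energy above the reactant at its lowest located minimum at ωB97M-V/def2-TZVP//B3LYP-D3(BJ)/def2-SVP in the gas phase. The second rung is a barrier of 26.8 kcal/mol in enthalpy above the reactant at its lowest located minimum at ωB97M-V/def2-TZVP//B3LYP-D3(BJ)/def2-SVP in the gas phase. Third comes a barrier of 25.6 kcal/mol in free energy (harmonic, 1 atm) above the reactant at its lowest located minimum at ωB97M-V/def2-TZVP//B3LYP-D3(BJ)/def2-SVP in the gas phase.

That last one is still harmonic in every mode. In the treatment of low modes after Grimme, each vibration's entropy lies between that of a harmonic oscillator and that of a free rotor, the softer the vibration the closer to the rotor, while zero-point energy and enthalpy stay harmonic. With that treatment the saddle point carries a barrier of 25.8 kcal/mol in free energy (low modes after Grimme, 1 atm) above the reactant at its lowest located minimum at ωB97M-V/def2-TZVP//B3LYP-D3(BJ)/def2-SVP in the gas phase.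

The standard state is the last switch. The harmonic entry turns into a barrier of 25.6 kcal/mol in free energy (harmonic, 1 M) above the reactant at its lowest located minimum at ωB97M-V/def2-TZVP//B3LYP-D3(BJ)/def2-SVP in the gas phase. Its partner from the low-mode treatment is a barrier of 25.8 kcal/mol in free energy (low modes after Grimme, 1 M) above the reactant at its lowest located minimum at ωB97M-V/def2-TZVP//B3LYP-D3(BJ)/def2-SVP in the gas phase.

Next, the starting point. The reactant is one molecule, so there are no partners to separate. The minimum at the reactant end of the path is a starting point of its own. That one carries a barrier of 28.4 kcal/mol in electronic energy above the minimum at the reactant end of the path at ωB97M-V/def2-TZVP//B3LYP-D3(BJ)/def2-SVP in the gas phase.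

The step ends at `CC(C)OCN=C=O` and `N#N`, and the calculation places it at a reaction energy of -59.2 kcal/mol in electronic energy between the minima at the two ends of the path at ωB97M-V/def2-TZVP//B3LYP-D3(BJ)/def2-SVP in the gas phase. The second figure for the same two ends is a reaction energy of -51.0 kcal/mol in electronic energy between the minima at the two ends of the path at B3LYP-D3(BJ)/def2-SVP in the gas phase.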